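I start with what is drawn. The reactant is `C=CCCC(=C)C1OCCO1`, with labels `C1COC([C:8]([CH2:5][CH2:2][CH:9]=[CH2:4])=[CH2:3])O1`. Two terminal alkenes, joined through two methylene groups. C8 carries a five-membered ring with two oxygen atoms. C9 carries only a hydrogen. C3 and C4 are the free methylene ends.

Now the bonds. C4-C3 forms. C2-C5 breaks. C9-C2 rises to a double bond, and C5-C8 rises to a double bond. C4-C9 drops to a single bond, and C8-C3 drops to a single bond. Six reacting atoms form a ring at the transition state, and its shape is chair.

I write out the product: `C=CCCC(=C)C1OCCO1`. I compare it with the reactant, atom by atom. Same connectivity, only the labels have moved. C8 keeps its acetal ring on both sides.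

What would one expect from this? The forecaster reasoned that product and reactant are the same compound, so the reaction energy should vanish. For the barrier, the forecaster thought of the unsubstituted chair rearrangement as the reference. It reasoned that C8 would acquire some radical or allylic character at the transition state. The forecaster judged the acetal group to be a mild stabiliser there, so the barrier should come slightly below the reference.

Now I need energies, and a convention comes with them: energies are given in electronic energy at ωB97M-V/def2-TZVP//B3LYP-D3(BJ)/def2-SVP in the gas phase, unless something else is named, and a barrier is counted from the reactant at its lowest located minimum.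

The energy balance is my opening check. The blind forecast of 0.0 kcal/mol for the reaction energy in electronic energy between the separate, relaxed molecules of the two sides at ωB97M-V/def2-TZVP//B3LYP-D3(BJ)/def2-SVP in the gas phase is exactly the calculated value and counts as a hit.

Next, the height. The calculation finds a 37.1 kcal/mol barrier in electronic energy above the reactant at its lowest located minimum at ωB97M-V/def2-TZVP//B3LYP-D3(BJ)/def2-SVP in the gas phase. On this height, the blind forecast of 32.0 kcal/mol for the barrier in electronic energy above the reactant at its lowest located minimum at ωB97M-V/def2-TZVP//B3LYP-D3(BJ)/def2-SVP in the gas phase lies 5.1 kcal/mol under the calculated value.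

From where do I count? There is another starting point on the path itself. Counting from it, I get a 37.1 kcal/mol barrier in electronic energy above the minimum at the reactant end of the path at ωB97M-V/def2-TZVP//B3LYP-D3(BJ)/def2-SVP in the gas phase.

Now I keep the geometries and change the level. Side by side, with the saddle point and the minima on both sides kept as optimised at B3LYP-D3(BJ)/def2-SVP, the barrier in electronic energy above the reactant at its lowest located minimum in the gas phase comes to 32.2 kcal/mol at B3LYP-D3(BJ)/def2-SVP, 32.1 kcal/mol at B3LYP-D3(BJ)/def2-TZVP, 32.7 kcal/mol at PBE0-D3(BJ)/def2-SVP, 37.3 kcal/mol at ωB97X-D/def2-TZVP and 37.1 kcal/mol at ωB97M-V/def2-TZVP. I go through the shifts one at a time. With the basis set changed, going from B3LYP-D3(BJ)/def2-SVP to B3LYP-D3(BJ)/def2-TZVP//B3LYP-D3(BJ)/def2-SVP, in electronic energy in the gas phase, moves the barrier, counted from the reactant at its lowest located minimum, by 0.1 kcal/mol, which counts as about the same. With another functional, going from B3LYP-D3(BJ)/def2-SVP to PBE0-D3(BJ)/def2-SVP//B3LYP-D3(BJ)/def2-SVP, in electronic energy in the gas phase, moves the barrier, counted from the reactant at its lowest located minimum, by 0.5 kcal/mol, which counts as about the same. Finally, going from B3LYP-D3(BJ)/def2-SVP to ωB97X-D/def2-TZVP//B3LYP-D3(BJ)/def2-SVP, in electronic energy in the gas phase, raises the barrier, counted from the reactant at its lowest located minimum, by 5.1 kcal/mol.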